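Which way round does `C=C/C=[N+](\[CH2-])C` add to `C#CCc1ncco1`, and how far apart do the two ways lie?

Let us take this slowly and begin with what the drawing tells us. With labels, the first molecule is `C=C/[CH:6]=[N+:2](/C)[CH2-:3]`. Its nitrogen N2 carries a methyl group and the formal positive charge. On one side of N2 stands C3, a bare methylene end with the formal negative charge. On the other side stands C6, joined to N2 by a double bond, and C6 bears one hydrogen and a vinyl group. The second molecule is `c1coc(C[C:4]#[CH:7])n1`. Its triple bond joins C4 and C7. C7 carries only hydrogen, while C4 carries a methylene link to the oxazole ring.

Now the fork. Two bonds form on each path, and the paths differ in which end meets which. The substituted carbon at substituted carbon path forms C6-C4 and C3-C7, and it gives `C=C[C@H:6]1[C:4](Cc2ncco2)=[CH:7][CH2:3][N:2]1C`. The substituted carbon at unsubstituted carbon path forms C6-C7 and C3-C4, and it gives `C=C[C@H:6]1[CH:7]=[C:4](Cc2ncco2)[CH2:3][N:2]1C`. Each product holds a ring of five atoms: N2, C3, C6, C4 and C7. In both, C6-N2 drops to a single bond and C4-C7 drops to a double bond.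

What could one say before any calculation? A forecaster looked at these structures. The forecaster reasoned that the ylide would act as the electron-rich partner and the alkyne as the acceptor. The forecaster argued that the vinyl group would spread charge into its own double bond, and that this would leave the greater nucleophilic character on C3. The forecaster reasoned that C7 would best receive a nucleophile. The forecaster expected that pairing C3 with C7 would be the best match, and that this pairing would belong to the substituted carbon at substituted carbon path. The forecaster thought that the same path would press the vinyl-bearing C6 against the substituted C4, but it judged that the flexible side chain could turn away. The forecaster expected that this path would win by a small margin.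

Now for the numbers: here the level is ωB97M-V/def2-TZVP//B3LYP-D3(BJ)/def2-SVP in the gas phase, energies are told in electronic energy and a barrier is measured from the separated molecules, save where something else is named. Taking the order of the two barriers, the blind forecast that the substituted carbon at substituted carbon path would have the lower barrier holds: the barrier in electronic energy above the separated molecules at ωB97M-V/def2-TZVP//B3LYP-D3(BJ)/def2-SVP in the gas phase on the substituted carbon at unsubstituted carbon path, -0.4 kcal/mol, is higher than that on the substituted carbon at substituted carbon path, -1.7 kcal/mol. The blind forecast of 1.5 kcal/mol for the gap by which the substituted carbon at substituted carbon path would lie below the other, both barriers taken in electronic energy above the separated molecules at ωB97M-V/def2-TZVP//B3LYP-D3(BJ)/def2-SVP in the gas phase, came out 0.2 kcal/mol too large, which counts as a hit. In the calculation, the barrier in electronic energy above the separated molecules at ωB97M-V/def2-TZVP//B3LYP-D3(BJ)/def2-SVP in the gas phase of the substituted carbon at unsubstituted carbon path lies 1.3 kcal/mol above that of the substituted carbon at substituted carbon path. The substituted carbon at substituted carbon path is favoured over the substituted carbon at unsubstituted carbon path, of the paths computed.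

What do the two transition states look like? On both paths the reacting atoms form a ring of five atoms. By bond order is meant the Wiberg bond order in the IAO basis, at B3LYP-D3(BJ)/def2-SVP. Here, C6-C4 has made 15% of its change in bond order at the transition state of the substituted carbon at substituted carbon path, and C3-C7 has made 26% of its change in bond order. On average the two forming bonds stand at 21% of their change in bond order.

Turn to the rival path: C6-C7 has made 19% of its change in bond order at the transition state of the substituted carbon at unsubstituted carbon path, and C3-C4 has made 24% of its change in bond order. C3-C4 and C6-C7 are about equally far along at the transition state of the substituted carbon at unsubstituted carbon path. On average the two forming bonds stand at 22% of their change in bond order at the transition state of the substituted carbon at unsubstituted carbon path.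

Set side by side, the mean share of their change in bond order that the two forming bonds have made at the transition state of the substituted carbon at substituted carbon path, 21%, and that at the transition state of the substituted carbon at unsubstituted carbon path, 22%, are about the same. As for the position on the path, the transition state is early in both paths. How evenly do the two new bonds grow? The synchronicity at the transition state of the substituted carbon at unsubstituted carbon path, 0.89, is larger than that at the transition state of the substituted carbon at substituted carbon path, 0.74.

And the products? The reaction energy in electronic energy between the separate, relaxed molecules of the two sides at ωB97M-V/def2-TZVP//B3LYP-D3(BJ)/def2-SVP in the gas phase on the substituted carbon at substituted carbon path, -85.0 kcal/mol, and that on the substituted carbon at unsubstituted carbon path, -84.2 kcal/mol, are about the same.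

One look remains, at the level used for the geometries: the barrier in electronic energy above the separated molecules at B3LYP-D3(BJ)/def2-SVP in the gas phase on the substituted carbon at unsubstituted carbon path, -2.8 kcal/mol, is higher than that on the substituted carbon at substituted carbon path, -5.6 kcal/mol.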